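`CC[C@H]1[C@H](C=O)[C@@H:6]2[CH:1]=[N:5][C@@:3]1(C)[N:2]=[N:4]2>>CC[C@H]1[C@H](C=O)[CH:6]=[CH:1][N:5]=[C:3]1C.[N:4]#[N:2]`

`CO[C@@H]1[C@@H](C=O)[C@H:6]2[CH:1]=[N:5][C@:3]1(C)[N:2]=[N:4]2>>CO[C@@H]1[C@@H](C=O)[CH:6]=[CH:1][N:5]=[C:3]1C.[N:4]#[N:2]`

One class holds both reactions shown: taken from left to right as drawn, either one is a retro-Diels-Alder loss of dinitrogen from the bridged adduct of an azine and an alkene or allene.

In both the ethyl member and the methoxy member, the left-hand side is a single bridged molecule in which the bridgehead carbons C3 and C6 are linked by three bridges of two atoms each. In one bridge, N2 and N4 are joined by a double bond, with N2 on C3 and N4 on C6. In the second, C1 and N5 are joined by a double bond, with C1 on C6 and N5 on C3. The third bridge consists of two saturated ring carbons. The right-hand side of each reaction holds two molecules: dinitrogen, made up of N2 and N4, and a six-membered ring of C3, N5, C1, C6 and the two saturated carbons. Two bonds break: C3-N2 and N4-C6. No pair of atoms is bonded on the right that was unbonded on the left. C3-N5 rises to a double bond, C6-C1 rises to a double bond, N2-N4 rises to a triple bond, and C1-N5 drops to a single bond. The changed group stands on the saturated carbon bonded to C3: an ethyl group in the ethyl member, and a methoxy group, attached through its oxygen, in the methoxy member. On each side of the reaction, that carbon is next to C3.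

Which member has the lower, that is the more negative, reaction energy is said only for differences above 1.0 kcal/mol; the level B3LYP-D3(BJ)/def2-SVP and electronic energy are common to the four reaction energies; for both members the reaction energy is taken between the separate, relaxed molecules of the two sides, right-hand side less left-hand side; the structures of reactants and products were optimised once, in the gas phase, and both media use them. The ethyl member has a reaction energy of -32.9 kcal/mol in the gas phase, the methoxy member one of -31.2 kcal/mol, so that the ethyl member lies 1.7 kcal/mol lower. Taken in a conductor-like polarizable continuum model of acetonitrile, the reaction energy is -30.4 kcal/mol in the ethyl member's case and -27.6 kcal/mol in the methoxy member's: a difference of 2.8 kcal/mol, and the ethyl member lies lower. The methoxy member's reaction energy less the ethyl member's equals the energy of an exchange on paper, in which the methoxy member's reaction runs forwards and the ethyl member's backwards. As the medium changes, the ethyl member's reaction energy shifts by +2.5 kcal/mol, the methoxy member's by +3.6 kcal/mol; the difference between the two changes by 1.1 kcal/mol, from +1.7 kcal/mol to +2.8 kcal/mol. The count for this class covers 416 pairs built from 385 reactions: the median sizes are 2.4 kcal/mol for the shift of a reaction energy and 0.3 kcal/mol for the change of a difference; in eight pairs out of ten the change stays at 0.7 kcal/mol or less; a lower member is named in the gas phase in 191 pairs; in the conductor-like model of acetonitrile that member stays lower in 157, gives way in none, and the call is too close in 34; this pair was itself counted for the class. If a pair is a new one of this class, take the difference as it stands in the gas phase and use that value in the conductor-like model of acetonitrile: eight pairs out of ten stay within 0.7 kcal/mol; in 157 of the 191 ranked pairs the lower member stays the same; a difference changes by 0.3 kcal/mol in the median, a reaction energy on its own shifts by 2.4 kcal/mol: at least twice as much; the accuracy of the continuum model is not what these counts test. Carried over unchanged, this pair's difference would be off by 1.1 kcal/mol, outside the 0.7 kcal/mol allowed; in the gas phase as in the conductor-like model of acetonitrile, the lower reaction energy belongs to the ethyl member.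

How often such an estimate holds was counted on some computed cases of the class; for further cases it may hold less often.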